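`C[C:9]#[N+:4][CH2-:1].C[C:2](CC#N)=[CH2:8]>>C[C:9]1=[N:4][CH2:1][C@@:2](C)(CC#N)[CH2:8]1`

`C[C:9]#[N+:4][CH2-:1].C[C:2](Oc1ccccc1)=[CH2:8]>>C[C:9]1=[N:4][CH2:1][C@:2](C)(Oc2ccccc2)[CH2:8]1`

Taken from left to right as drawn, each of the two reactions is a 1,3-dipolar cycloaddition of a nitrile ylide to an alkene.

The cyanomethyl member and the phenoxy member start from the same nitrile ylide: C9, carrying a methyl group, is triple-bonded to N4, which bears the positive charge, and N4 is joined to C1, a methylene carbon with the negative charge. The partner on the left-hand side is an alkene with a bare methylene end, C8, and a substituted end, C2, which holds a methyl group and one further group. On the right-hand side of each reaction stands a single molecule with a five-membered ring. That ring is built from C9, N4, C1, C2 and C8. Two bonds are new there: C9-C8 forms and C1-C2 forms. No pair of atoms is parted: C8-C2 drops to a single bond, the ylide's triple bond between carbon and nitrogen is drawn as a double bond in the ring, and both formal charges are gone. The one changed group stands on C2. The cyanomethyl member has it joined through a methylene carbon that bears the cyano group; the phenoxy member has it joined through an oxygen that bears the phenyl ring. On the left-hand side C2 is an alkene carbon and on the right-hand side a ring carbon between C1 and C8, so on both sides the group sits directly on an atom whose bonds change.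

At neither level is a structure relaxed again: reactants and products stand as optimised at B3LYP-D3(BJ)/def2-SVP; only the level changes; the reaction energies stay electronic and in the gas phase; two reaction energies within 1.0 kcal/mol of each other are too close to call; otherwise the more negative one is named as the lower; one definition serves both members: right-hand side less left-hand side, taken between the separate, relaxed molecules of the two sides.

For the reaction energy at B3LYP-D3(BJ)/def2-SVP the calculation returns -71.8 kcal/mol for the cyanomethyl member and -67.7 kcal/mol for the phenoxy member: a difference of 4.1 kcal/mol, and the cyanomethyl member lies lower.

The cyanomethyl member has a reaction energy of -78.8 kcal/mol at ωB97M-V/def2-TZVP, the phenoxy member one of -74.4 kcal/mol: the cyanomethyl member is lower in reaction energy by 4.4 kcal/mol.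

The difference, the phenoxy member's reaction energy less the cyanomethyl member's, is what a formal exchange would cost or give: the phenoxy member's reaction forwards together with the cyanomethyl member's backwards.

The step from B3LYP-D3(BJ)/def2-SVP to ωB97M-V/def2-TZVP changes the reaction energy of the cyanomethyl member by -7.0 kcal/mol and that of the phenoxy member by -6.7 kcal/mol; with its sign, the difference is +4.1 kcal/mol before and +4.4 kcal/mol after the change, 0.3 kcal/mol apart.

From 315 reactions of this class 328 pairs were formed and counted: the median shift of a reaction energy is 6.4 kcal/mol in size, the median change of a difference 0.5 kcal/mol; eight in ten differences change by 1.1 kcal/mol or less; of 225 pairs with a lower member at B3LYP-D3(BJ)/def2-SVP, that member is still the lower at ωB97M-V/def2-TZVP in 201, the other one in none, and the call is too close in 24; this pair was itself counted for the class.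

In the case of one more pair from this class, no correction is applied: the difference at B3LYP-D3(BJ)/def2-SVP is taken over at ωB97M-V/def2-TZVP, and eight times out of ten that misses by 1.1 kcal/mol or less; in 201 of the 225 ranked pairs the lower member stays the same; a difference changes by 0.5 kcal/mol in the median, a reaction energy on its own shifts by 6.4 kcal/mol: at least twice as much; the accuracy of either level is not what these counts test.

Held against that rule, this pair's difference changes by 0.3 kcal/mol, within the rule's 1.1 kcal/mol; the ranking is the same both times: the cyanomethyl member lies lower at B3LYP-D3(BJ)/def2-SVP and at ωB97M-V/def2-TZVP.

How often such an estimate holds was counted on some computed cases of the class; for further cases it may hold less often.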